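`CCOC(=O)[C:2](/[CH:4]=[CH:8]\[CH:6]=[CH:3]\C)=[C:7]=O`

How much of the new C7-C3 bond exists at the top of the climb, and how high is that top?

The step as drawn: `CCOC(=O)[C:2](/[CH:4]=[CH:8]\[CH:6]=[CH:3]\C)=[C:7]=O>>CCOC(=O)[C:2]1=[CH:4][CH:8]=[CH:6][C@@H:3](C)[C:7]1=O`.

As drawn, from left to right, this step is a six-electron ring closure of a dienylketene to a cyclohexa-2,4-dienone.

Reading the labels: in the open chain, C7 is the ketene carbon, double-bonded to its oxygen and to C2. C2 carries the ester group and the chain, which runs through C4, C8 and C6 to C3, and C3 carries a methyl group. The product is a six-membered ring of C2, C4, C8, C6, C3 and C7, with a ketone at C7 and a new stereocentre at C3.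

One bond forms: C7-C3. Nothing breaks outright; the rest is a shuffle of the drawn double bonds. C2-C4 rises to a double bond. C8-C6 rises to a double bond. C7-C2 drops to a single bond. C4-C8 drops to a single bond. C6-C3 drops to a single bond. Note the neighbours: the ester group stands on C2, right next to the ketene carbon, and the methyl group stands on the chain end that C7 has to reach.

Open points for the saddle point: how long is C7-C3 there? Where do the other bonds of the ring-to-be stand? What happens to the charges on the two ends of the new bond?

Convention first: the bond orders are of Wiberg's kind, in the IAO basis and the charges are IAO charges, at B3LYP-D3(BJ)/def2-SVP.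

Length of the forming bond: the optimised structures have a C7-C3 distance of 2.16 Å at the transition state and a C7-C3 distance of 1.54 Å at the product end of the path. For the same bond the calculation has a bond order of 0.31 for C7-C3 at the transition state. C7-C3 has made 32% of its change in bond order.

The ones I marked to end double carry a bond order of 1.24 for C2-C4 and a bond order of 1.27 for C8-C6. The ones I marked to end single carry a bond order of 1.36 for C7-C2, a bond order of 1.57 for C4-C8 and a bond order of 1.53 for C6-C3.

Now the charges on the two ends. The calculation starts from C7 with a charge of 0.48 e at the reactant end of the path and C3 with a charge of -0.12 e. It then has C7 with a charge of 0.40 e at the transition state and C3 with a charge of -0.16 e.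

Placing the saddle point on the path: this is an early transition state. Also worth noting, the path runs in one stage.

Energies next, and the convention again comes first: unless something else is named, an energy here is an electronic energy at M06-2X/def2-TZVP on geometries from B3LYP-D3(BJ)/def2-SVP in the gas phase, and a barrier is counted from the minimum at the reactant end of the path.

How high is the top? The calculation gives a barrier of 11.5 kcal/mol in electronic energy above the minimum at the reactant end of the path at M06-2X/def2-TZVP//B3LYP-D3(BJ)/def2-SVP in the gas phase.

And where does the step end? The closed ring comes with a reaction energy in electronic energy between the minima at the two ends of the path at M06-2X/def2-TZVP//B3LYP-D3(BJ)/def2-SVP in the gas phase that comes to -18.9 kcal/mol.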